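Start with the bonds that form and break, and keep the whole step in front of you as you read it. `[CoH:6]<-1(<-[CH:3](=[CH2:1]1)c1c(cccc1)-c1c(Br)c2c(ccc(C)c2)c(n1C)=O)(<-[C-:2]#[O+])(<-[C-]#[O+])<-[C-:5]#[O+]>>[Co:6]([CH2:1][CH2:3]c1c(cccc1)-c1n(C)c(c2ccc(C)cc2c1Br)=O)(<-[C-]#[O+])(<-[C-:2]#[O+])<-[C-:5]#[O+]`. C3-H6 forms while Co6-H6 and Co6-C3 turn into an agostic contact. What moves? What happens here is a hydride shift from cobalt to the inner carbon of a bound alkene. What sits on the metal? In the starting complex Co6 holds three carbon monoxide ligands. Cobalt also holds H6 and, side-on, the alkene C3-C1. C3 carries a benzene ring, and that ring leads on to a brominated, methylated isoquinolone.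

Now for what the drawing leaves open. How does the alkene stand against the Co6-H6 bond? At the start the alkene is already lined up with the bond from Co6 to H6. And where does the carbonyl carbon C2 sit? At the start C2 stands opposite H6 on Co6, and at the end it stands beside H6. What holds the new C3-H6 unit on cobalt after the shift? At the end H6 and C3 are held by Co6 in an agostic contact that is not drawn. Which spin state applies? All three points were computed as singlets. The source of both energies and geometries is a neural network potential named OrbMol v2; OrbMol v2 aims to copy ωB97M-V/def2-TZVPD, and a small network taught at this level on similar steps corrected geometries and energies alike.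

Follow the shape next. What happens to the bond being made? At the top of the barrier C3-H6 is 1.61 Å, in the final form 1.16 Å. And the hydrogen's old partner? Co6-H6 comes to 1.50 Å at the top of the barrier, against 1.48 Å in the starting form and 1.76 Å in the final form. What about the carbon that receives it? Co6-C3 passes from 2.24 Å in the starting form to 2.14 Å at the top of the barrier and to 2.24 Å in the final form. How does the alkene respond? C3-C1 moves from 1.36 Å in the starting form to 1.41 Å at the top of the barrier and to 1.51 Å in the final form, and Co6-C1 goes from 2.06 Å at the top of the barrier to 1.96 Å in the final form. Which angles frame the shift? At the top of the barrier the angle Co6-H6-C3 comes to 87°, and the angle C1-Co6-H6 measures 87° at the top of the barrier. Does the carbonyl C5 take part? Co6-C5 is 1.78 Å in the starting form, 1.80 Å at the top of the barrier and 1.80 Å in the final form.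

And the energies? Numbers mean gas-phase electronic energy, measured from the first minimum. The step asks of you a climb of 3.4 kcal/mol to the saddle point. The barrier comes from one starting conformer. Were the groups on cobalt tried in other places? One arrangement of the ligands was computed. Where does the step finish? The end lies 5.8 kcal/mol below the start, and from there you face 9.2 kcal/mol for the reverse step. Keep one thing in view as you read these figures. Zero-point energy is not part of the electronic energies, and a hydrogen moves in this step. And the rest of the molecule? No other reactive group of the molecule was tested. And the rest of the cycle? Only this step of the cycle was computed.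

The calculation did not choose which carbon ends on cobalt; the drawing set it.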